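`[H]/N=[CH:8]/[N+:6](=[CH:3]/C)[CH-:4]C`

Both reactions share one frame. N6 carries the positive formal charge and a double bond to C3, and it is singly bonded to C4, which carries the negative formal charge. C3 and C4 each bear one methyl group. N6 is also bonded to C8, and C8 is double-bonded to a nitrogen that bears a hydrogen. In both reactions C8 moves from N6 to C4: C4-C8 forms and C8-N6 breaks. The product has no formal charges, and C4 stands between C8 and N6.

The one change sits on C8, which has a hydrogen in the hydrogen member, `[H]/N=[CH:8]/[N+:6](=[CH:3]/C)[CH-:4]C`, and an amino group in the amino member, `[H]/N=[C:8](N)/[N+:6](=[CH:3]/C)[CH-:4]C`. C8 is the atom at which one bond breaks and another forms: the varied group stands directly on a reacting atom.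

What does this group do to the barrier? Throughout, the level is ωB97M-V/def2-TZVP//B3LYP-D3(BJ)/def2-SVP in the gas phase and the energies are given in electronic energy, unless something else is named; a barrier is counted from the minimum at the reactant end of the path. In the calculation, from the hydrogen member to the amino member the barrier in electronic energy above the minimum at the reactant end of the path at ωB97M-V/def2-TZVP//B3LYP-D3(BJ)/def2-SVP in the gas phase goes up by 6.8 kcal/mol, from 21.9 kcal/mol to 28.7 kcal/mol.

What happens at the two transition states? The new bond at C8 is the one to ask about next, and its progress is counted by bond order: the bond orders are of Wiberg's kind, in the IAO basis, at B3LYP-D3(BJ)/def2-SVP. The share of its change in bond order that C4-C8 has made at the transition state of the amino member, 50%, is smaller than that at the transition state of the hydrogen member, 57%.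

Within each member, which of the two bonds at C8 has come further? C4-C8 is further along than C8-N6 at the transition state of the hydrogen member, and at the transition state of the amino member, C4-C8 is further along than C8-N6.

Where on the path does the saddle point lie? The transition state is early in both members.

What of C8-N6, the bond that breaks, and of how evenly the two bonds change? The two members are about the same in the mean share of their change in bond order that the two forming and breaking bonds have made, the share of its change in bond order that C8-N6 has made and the synchronicity, all at the transition state.

Where does the step end? The reaction energy in electronic energy between the minima at the two ends of the path at ωB97M-V/def2-TZVP//B3LYP-D3(BJ)/def2-SVP in the gas phase for the amino member, -46.9 kcal/mol, is lower than that for the hydrogen member, -37.6 kcal/mol.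

How do the two barriers look at the level of the geometries? The hydrogen member has a 24.4 kcal/mol barrier in electronic energy above the minimum at the reactant end of the path at B3LYP-D3(BJ)/def2-SVP in the gas phase for the hydrogen member. The amino member has a 32.1 kcal/mol barrier in electronic energy above the minimum at the reactant end of the path at B3LYP-D3(BJ)/def2-SVP in the gas phase for the amino member.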